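The question is which bonds change in the step `CC(=O)c1ccc([N:8]2[CH2:9][C:6]2(C#N)C#N)cc1>>CC(=O)c1ccc([N+:8](=[CH2:9])[C-:6](C#N)C#N)cc1`, how high its barrier stands in two kinds of calculation, and what to allow for on a next step of its class.

Two cyano groups sit on C6, two hydrogens on C9, and a benzene ring on N8, with an acetyl group at the para position of that ring. As drawn, from left to right, this step is a ring opening of an aziridine to an azomethine ylide.

The reactant is a single molecule, and the product is an isomer of it: every atom of the one stands in the other. The reactant holds two rings, a benzene ring and a three-membered ring of one nitrogen and two carbons. N8, C6 and C9 are the atoms of that three-membered ring, and each pair of them shares a single bond. C6 carries no hydrogen, and its four bonds go to N8, C9 and the two cyano carbons. C9 is a methylene carbon, bonded to N8 and C6 beside its two hydrogens. N8 has three single bonds, to C6, to C9 and to the benzene ring.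

Two bonds of the ring change. C6-C9 breaks, and N8-C9 rises to a double bond. The third ring bond, between the nitrogen and the carbon with the two cyano groups, stays single as drawn. The product has lost the three-membered ring: N8 now bears a formal positive charge and a double bond to the methylene end C9, and C6 bears a formal negative charge beside its two cyano groups. The benzene ring, the acetyl group and both cyano groups stand as drawn in the reactant.

Gas phase, electronic energies, barriers from the reactant at its lowest located minimum; the geometries come from B3LYP-D3(BJ)/def2-SVP. 24.7 kcal/mol at B3LYP-D3(BJ)/def2-SVP, 32.9 kcal/mol at ωB97M-V/def2-TZVP: this step's barrier moves by +8.2 kcal/mol between the two. Its class, 57 steps computed alike, has a median of +8.1 kcal/mol for that change, with eight of ten from +7.3 kcal/mol to +8.3 kcal/mol: this step lies inside that span. Add the class's median to a barrier at B3LYP-D3(BJ)/def2-SVP: in eight of ten or more of these steps the sum lay within 0.8 kcal/mol of the barrier at ωB97M-V/def2-TZVP; on a next step of the class allow for as much. For this step the sum is 32.8 kcal/mol and the barrier at ωB97M-V/def2-TZVP 32.9 kcal/mol: 0.1 kcal/mol apart, within the allowance.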